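A: Start with what the forecaster had in hand. It saw the two structures, `O[c:5]1[cH:3]o[nH:1][c:8]1=[O:4]` and `O[C:5]([CH:3]1O[NH:1]1)=[C:8]=[O:4]`, the list of bonds that change, the level and the medium. It saw no number of the calculation.

B: Then read the drawing with me. What happens to the ring?

A: The reactant is a ring of five atoms. N1 bears a hydrogen and is bonded to the ring oxygen and to the carbonyl carbon C8. C8 carries O4 and is joined to C5, which bears the hydroxyl group. C5 is joined to C3, and C3 to the ring oxygen. In the step N1-C8 breaks and N1-C3 forms. The product holds a ring of three atoms, made of N1, C3 and the former ring oxygen, attached to C5. C5, C8 and O4 are now drawn with two double bonds in a row, and C5-C3 has dropped to a single bond.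

B: So nitrogen moves from one neighbour of C5 to the other. Which atoms take part at the saddle point?

A: N1, C8, C5 and C3, a ring of four atoms.

B: How did the forecaster argue from there?

A: The forecaster reasoned that the nitrogen is stabilized by conjugation with C8 and O4, so that it expected the loss of N1-C8 to be costly. It thought that the ring oxygen and the hydroxyl group on C5 would stabilize the reactant further. The forecaster judged that the product would get only weak support from its hydroxyl group and would pay for its small ring.

B: And from that, a step that costs energy overall?

A: Yes, the forecaster concluded that the step should be strongly uphill. It expected a very high barrier on those grounds. The forecaster inferred that the transition state should resemble the product. It expected N1-C8 to be largely broken there, and it expected N1-C3 to be close to its final length.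

B: Now the geometry. Where does the calculation put the two bonds?

A: For reference, the calculation gives an N1-C8 distance of 1.38 Å at the reactant end of the path and an N1-C3 distance of 1.43 Å at the product end of the path. At the saddle point it finds 1.69 Å for N1-C3 and 1.67 Å for N1-C8 at the transition state.

B: And the bond orders? Define them before you quote any.

A: A word on terms: by bond order is meant the Wiberg bond order in the IAO basis, by charge the IAO charge, at B3LYP-D3(BJ)/def2-SVP. The calculation gives N1-C3 with a bond order of 0.53 at the transition state and N1-C8 with a bond order of 0.67. On the carbon side it gives C5-C3 with a bond order of 1.25 and C8-C5 with a bond order of 1.25.

B: How far is that along the way?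

A: By the calculation, the two forming and breaking bonds have made 46% of their change in bond order on average. It also finds a synchronicity of 0.91 at the transition state, and along the path the bonds change in one stage.

B: What does the imaginary mode look like?

A: The saddle point has a single imaginary frequency of 874i cm-1. In the calculation, of the stretching of the two forming and breaking bonds in the imaginary mode, N1-C3 makes up 86%.

B: Then the energies. State the convention.

A: The convention is this: unless something else is named, an energy here is an electronic energy at ωB97M-V/def2-TZVP on geometries from B3LYP-D3(BJ)/def2-SVP in the gas phase, and a barrier is counted from the minimum at the reactant end of the path. The calculation gives a reaction energy of 50.7 kcal/mol in electronic energy between the minima at the two ends of the path at ωB97M-V/def2-TZVP//B3LYP-D3(BJ)/def2-SVP in the gas phase.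

B: And the height of the saddle point?

A: The calculation gives a barrier of 92.5 kcal/mol in electronic energy above the minimum at the reactant end of the path at ωB97M-V/def2-TZVP//B3LYP-D3(BJ)/def2-SVP in the gas phase.

B: Go through the guesses one at a time. The barrier?

A: On the height, the blind forecast of 68.0 kcal/mol for the barrier in electronic energy above the minimum at the reactant end of the path at ωB97M-V/def2-TZVP//B3LYP-D3(BJ)/def2-SVP in the gas phase came out 24.5 kcal/mol too low.

B: The new bond?

A: On its length, the blind forecast of 1.80 Å for N1-C3 at the transition state came out 0.11 Å too long, which counts as a hit.

B: The bond that is lost?

A: There, the forecast of 2.00 Å for N1-C8 came out 0.33 Å too long.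

B: And the place of the saddle point on the path?

A: On that, the blind forecast that the transition state would be late does not hold: the saddle point is central.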